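Which bonds have to be made and which broken between the labelled atoms in `CC(=O)OC[C:7]([C:2](C)=[CH2:8])=[N+:3]=[N-:4]>>CC(=O)OC[C:7]1=[C:2](C)[CH2:8][N:4]=[N:3]1`, and what do the two structures carry at those atoms?

As drawn, from left to right, this step is a 1,5-electrocyclisation of a vinyldiazo compound to a 3H-pyrazole.

The bond to be made is C8-N4, a new single bond, and no pair of bonded atoms comes apart. C8-C2 drops to a single bond, and C2-C7 rises to a double bond. The carbon-nitrogen double bond of the diazo group becomes a single bond of the ring.

On the left stands an open-chain diazo compound. C7 is the diazo carbon, bonded to N3, which carries a formal positive charge; N3 is bonded to N4, which carries a formal negative charge. C7 bears a methylene group linked through oxygen to an acetyl group. C2 bears a methyl group, and C8 is a terminal methylene carbon with two hydrogens.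

On the right stands a ring of five atoms with no formal charges, running C7, C2, C8, N4, N3 and back to C7. C8 is the ring's methylene carbon, and the two nitrogens are joined by a double bond.

The geometries come from B3LYP-D3(BJ)/def2-SVP and stay the same at both levels; a reaction energy is the difference between the reactant and the product, each at its lowest located minimum; the energies are electronic, in the gas phase.

This step's reaction energy reads -12.1 kcal/mol at M06-2X/def2-TZVP and -15.9 kcal/mol at ωB97M-V/def2-TZVP, a shift of -3.8 kcal/mol.

Over 97 counted steps of this class, the median shift is -3.8 kcal/mol, with eight of ten between -4.5 kcal/mol and -3.5 kcal/mol; among those counted, this step lies inside that span.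

Given a further step of the class, take 3.8 kcal/mol off its reaction energy at M06-2X/def2-TZVP to estimate the one at ωB97M-V/def2-TZVP, give or take 0.7 kcal/mol (how far the span above reaches from its median); such a margin covers the move from one level to the other and says nothing of the error left at the second.

Worked on this step, -12.1 kcal/mol less 3.8 kcal/mol makes -15.9 kcal/mol: the value at ωB97M-V/def2-TZVP, to the tenth.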